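`CN(C)C(=O)C[CH2:8][C:5](=O)[N:2]=[N+:9]=[N-:4]>>CN(C)C(=O)C[CH2:8][N:2]=[C:5]=O.[N:9]#[N:4]`

`COC(=O)OC[CH2:8][C:5](=O)[N:2]=[N+:9]=[N-:4]>>COC(=O)OC[CH2:8][N:2]=[C:5]=O.[N:9]#[N:4]`

The pair shown is made of two reactions of a single class: each time, from left to right as drawn, a Curtius rearrangement.

The single change between the two structures is the group at the end of the chain: a dimethylcarbamoyl group in the dimethylcarbamoyl member, a methoxycarbonyloxy group in the methoxycarbonyloxy member. On the left-hand side of each reaction stands one molecule, an acyl azide, in which C5 is bonded to C8 and to the azide chain N2, N9, N4. On the right-hand side stand two molecules: an isocyanate, in which N2 is bonded to C8 and C5, and dinitrogen, made of N9 and N4. The same bonds change in both members. C8-N2 forms. C8-C5 breaks, and N2-N9 breaks. C5-N2 rises to a double bond, and N9-N4 rises to a triple bond. The changed group is bonded to none of these atoms. The dimethylcarbamoyl group is attached through its carbonyl carbon, the methoxycarbonyloxy group through an oxygen. In both members, and on both sides, that attachment is to an unlabelled methylene carbon, which is in turn bonded to C8. The group therefore stands one carbon away from C8, with C5 and N2 beyond it.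

Neither the kind of energy nor the level changes: each number is an electronic reaction energy at B3LYP-D3(BJ)/def2-SVP; lower means more negative or less positive, and a lower member is named only where the two differ by more than 1.0 kcal/mol; one definition serves both members: right-hand side less left-hand side, taken between the separate, relaxed molecules of the two sides; the same structures, those optimised in the gas phase, are used in both media.

Taken in the gas phase, the reaction energy is -42.4 kcal/mol in the dimethylcarbamoyl member's case and -43.3 kcal/mol in the methoxycarbonyloxy member's: a difference of 0.9 kcal/mol, too close to call.

In a conductor-like polarizable continuum model of acetonitrile, -42.2 kcal/mol is computed as the reaction energy of the dimethylcarbamoyl member, -43.3 kcal/mol as that of the methoxycarbonyloxy member: a difference of 1.1 kcal/mol, and the methoxycarbonyloxy member lies lower.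

The difference, the methoxycarbonyloxy member's reaction energy less the dimethylcarbamoyl member's, is itself a reaction energy: that of a formal exchange, the methoxycarbonyloxy member's reaction run forwards and the dimethylcarbamoyl member's run backwards.

On going from the gas phase to the conductor-like model of acetonitrile the reaction energy of the dimethylcarbamoyl member shifts by +0.2 kcal/mol, the one of the methoxycarbonyloxy member by 0.0 kcal/mol; that takes the difference from -0.9 kcal/mol to -1.1 kcal/mol: a change of 0.2 kcal/mol.

The count for this class covers 297 pairs built from 203 reactions: the median shift of a reaction energy is 0.6 kcal/mol in size, the median change of a difference 0.4 kcal/mol; eight in ten differences change by 0.9 kcal/mol or less; a lower member can be named in the gas phase in 148 pairs: in the conductor-like model of acetonitrile the same member is lower in 124, the other in none, and the call is too close in 24; the pairs counted for the class include this pair.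

On a further pair from this class, take the difference in the conductor-like model of acetonitrile to be its value in the gas phase: within 0.9 kcal/mol of that value eight times out of ten; the lower member stays the lower in 124 of 148 pairs that can be ranked; one reaction energy alone shifts by 0.6 kcal/mol in the median, more than the 0.4 kcal/mol of a difference but short of double; the counts compare one setting with the other and give no verdict on the continuum model.

This pair: a change of 0.2 kcal/mol in the difference, within the 0.9 kcal/mol that covers eight pairs in ten; and a ranking is possible in the conductor-like model of acetonitrile (the methoxycarbonyloxy member lower) but not in the gas phase.

How often such an estimate holds was counted on some computed cases of the class; for further cases it may hold less often.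

On the same geometries the more reliable ωB97M-V/def2-TZVP gives gas-phase reaction energies of -51.5 kcal/mol for the dimethylcarbamoyl member and -52.3 kcal/mol for the methoxycarbonyloxy member.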